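Look first at the groups on the reacting atoms in `CC(C)(C)[C:3]#[N+:8][N-:2]C.CO[CH:5]=[CH2:1]>>CO[C@@H:5]1[N:2](C)[N:8]=[C:3](C(C)(C)C)[CH2:1]1`. A tert-butyl group sits on C3 and a methyl group sits on N2, with N8 between these two atoms. On the other partner a methoxy group sits on C5, while C1 is a bare methylene end.

Which bonds must change? Two bonds form, C3-C1 and N2-C5, while C1-C5 drops to a single bond and C3-N8 drops from a triple to a double bond. The product holds a five-membered ring made of C5, N2, N8, C3 and C1.

The step drawn here, read from left to right, is a 1,3-dipolar cycloaddition of a nitrile imine to an alkene.

How high is the barrier of this step, and what does that word stand for? Several numbers belong to one and the same saddle point, so the convention comes before any value.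

The setting, unless another is named: electronic energy, ωB97M-V/def2-TZVP//B3LYP-D3(BJ)/def2-SVP, the gas phase, with a barrier measured from the separated molecules. On this footing the step carries a barrier of 7.1 kcal/mol in electronic energy above the separated molecules at ωB97M-V/def2-TZVP//B3LYP-D3(BJ)/def2-SVP in the gas phase.

What happens when zero-point energy enters? The step then stands at a barrier of 7.9 kcal/mol in electronic energy with zero-point energy above the separated molecules at ωB97M-V/def2-TZVP//B3LYP-D3(BJ)/def2-SVP in the gas phase.

And with enthalpy? The calculation places the step at a barrier of 7.5 kcal/mol in enthalpy above the separated molecules at ωB97M-V/def2-TZVP//B3LYP-D3(BJ)/def2-SVP in the gas phase.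

The free energy of activation is the free energy of the saddle point minus that of the separated reactants, each taken in a stated standard state.

What does free energy make of the step? With harmonic modes it has a barrier of 20.4 kcal/mol in free energy (harmonic, 1 atm) above the separated molecules at ωB97M-V/def2-TZVP//B3LYP-D3(BJ)/def2-SVP in the gas phase. At the level of the geometries, the barrier, counted from the separated molecules, rises by 13.3 kcal/mol when free energy (harmonic, 1 atm) takes the place of electronic energy at B3LYP-D3(BJ)/def2-SVP in the gas phase.

How do the low modes enter? Treating them after Grimme gives a barrier of 21.0 kcal/mol in free energy (low modes after Grimme, 1 atm) above the separated molecules at ωB97M-V/def2-TZVP//B3LYP-D3(BJ)/def2-SVP in the gas phase.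

One choice remains, the standard state. With harmonic modes the change of standard state gives a barrier of 18.5 kcal/mol in free energy (harmonic, 1 M) above the separated molecules at ωB97M-V/def2-TZVP//B3LYP-D3(BJ)/def2-SVP in the gas phase. With the low modes after Grimme, the same change gives a barrier of 19.2 kcal/mol in free energy (low modes after Grimme, 1 M) above the separated molecules at ωB97M-V/def2-TZVP//B3LYP-D3(BJ)/def2-SVP in the gas phase.

Where does the step lead?

The ring closure has a -66.7 kcal/mol reaction energy in electronic energy between the minima at the two ends of the path at ωB97M-V/def2-TZVP//B3LYP-D3(BJ)/def2-SVP in the gas phase.

The same path shows a -59.9 kcal/mol reaction energy in electronic energy between the minima at the two ends of the path at B3LYP-D3(BJ)/def2-SVP in the gas phase.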